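`C[N+:9](C)([O-:1])[CH2:4]/[CH:3]=[CH:5]/C1CC1>>C[N:9](C)[O:1][C@@H:5](C1CC1)[CH:3]=[CH2:4]`

`C[N+:9](C)([O-:1])[CH2:4]/[CH:3]=[CH:5]/C=O>>C[N:9](C)[O:1][C@H:5](C=O)[CH:3]=[CH2:4]`

The pair shown is made of two reactions of a single class: each time, from left to right as drawn, a [2,3]-Meisenheimer rearrangement of an allylic amine oxide.

Both reactions start from the same frame: a nitrogen, N9, carrying two methyl groups, an oxygen O1 and an allyl chain that runs C4, C3, C5, with the double bond between C3 and C5. N9 bears a formal plus charge and O1 a formal minus charge. That is the left-hand side of the cyclopropyl member and of the formyl member alike. On the right-hand side of each stands a dimethylamino group on O1, and O1 sits on C5, which also carries a vinyl group made of C3 and C4. For both reactions, C5-O1 is the new bond, and C4-N9 breaks. C3-C4 rises to a double bond, and C5-C3 drops to a single bond. The right-hand side has no formal charges. The one group that is changed sits on C5: a cyclopropyl group in the cyclopropyl member, a formyl group in the formyl member. C5 is an atom whose bonds change. On the left-hand side the group stands directly on that end of the double bond, and on the right-hand side directly on the carbon that holds O1, the vinyl group and a hydrogen.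

Gas phase and electronic energy are common to the four reaction energies; two reaction energies within 1.0 kcal/mol of each other are too close to call; otherwise the more negative one is named as the lower; for both members the reaction energy is taken between the reactant and the product, each at its lowest located minimum, right-hand side less left-hand side; reactants and products keep the structures optimised at B3LYP-D3(BJ)/def2-SVP, at whichever level their energy is computed. At M06-2X/def2-TZVP the reaction energy of the cyclopropyl member is -10.9 kcal/mol and that of the formyl member -6.5 kcal/mol: a difference of 4.4 kcal/mol, and the cyclopropyl member lies lower. The cyclopropyl member's reaction energy at ωB97M-V/def2-TZVP amounts to -12.3 kcal/mol, the formyl member's to -7.8 kcal/mol; the cyclopropyl member's reaction energy is the lower of the two, by 4.5 kcal/mol. The difference, the formyl member's reaction energy less the cyclopropyl member's, is what a formal exchange would cost or give: the formyl member's reaction forwards together with the cyclopropyl member's backwards. As the level changes, the cyclopropyl member's reaction energy shifts by -1.4 kcal/mol, the formyl member's by -1.3 kcal/mol: the difference goes from +4.4 kcal/mol to +4.5 kcal/mol, a change of 0.1 kcal/mol. For 128 counted pairs from 81 reactions of the class, a reaction energy shifts by 0.8 kcal/mol in the median, a difference by 0.3 kcal/mol (sizes only); eight in ten differences change by 0.5 kcal/mol at most; of 79 pairs with a lower member at M06-2X/def2-TZVP, that member is still the lower at ωB97M-V/def2-TZVP in 72, the other one in none, and the call is too close in 7; this pair was itself counted for the class. For one more pair from the class, no correction is applied: the difference at M06-2X/def2-TZVP is taken over at ωB97M-V/def2-TZVP, and eight times out of ten that misses by 0.5 kcal/mol or less; the ranking is kept in 72 of 79 ranked pairs; one reaction energy alone shifts by 0.8 kcal/mol in the median, at least double the 0.3 kcal/mol of a difference; what is measured is the change of level, not the error of either level. This pair: a change of 0.1 kcal/mol in the difference, within the 0.5 kcal/mol that covers eight pairs in ten; and the cyclopropyl member keeps the lower reaction energy from M06-2X/def2-TZVP to ωB97M-V/def2-TZVP.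

How often such an estimate holds was counted on some computed cases of the class; for further cases it may hold less often.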